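The forecaster could see the two drawn molecules, the list of bonds that change, and the shape of the transition state: a ring of six reacting atoms, endo, with the four-carbon unit s-cis. It could see no energy, no length and no bond order. In the naming used from here on, partner A is `[CH2:6]=[CH:7][C:2](=[CH2:8])OC`, which bears C2, C6, C7 and C8, and partner B is `[CH2:5]=[CH:9]C(=O)OC`, which bears C5 and C9. The methoxy group stands on C2, the inner carbon next to the methylene end C8. The ester group stands on C9, and C5 is the unsubstituted methylene end of the other molecule. As drawn, C6-C5 forms and C8-C9 forms, and a cyclohexene results.

The forecaster reasoned that the methoxy group pushes electron density mainly onto C8 and that the ester group drains density mainly from C5. It reasoned that the best electronic match would pair C8 with C5. The pairing asked about joins C8 to C9, so the forecaster expected a barrier above that of the best pairing. The forecaster thought that the two substituents would still polarize the molecules toward each other, which should keep the barrier within reach. On the lengths, the forecaster argued that C6-C5 involves the most electrophilic carbon and should be the shorter contact. It expected C8-C9 to be the longer one, since C9 was thought to be less electrophilic and to carry the ester group. The forecaster pictured both contacts as still well beyond a normal single bond, with the double bonds of the four-carbon unit largely intact, so it expected an early transition state.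

The optimised saddle point has a single imaginary frequency of 474i cm-1, and the path runs in one stage. At the unsubstituted end of partner B, the geometry shows C6-C5 measuring 2.09 Å at the transition state. The forecast of 2.17 Å for C6-C5 came out 0.08 Å too long, which counts as a hit. At the carbon that bears the ester group, the structure has C8-C9 measuring 2.40 Å. For this second contact, the forecast of 2.38 Å for C8-C9 came out 0.02 Å too short, which counts as a hit.

How far the electrons have moved is a separate question, and by bond order is meant the Wiberg bond order in the IAO basis, by charge the IAO charge, at B3LYP-D3(BJ)/def2-SVP. The analysis assigns a C6-C5 bond order of 0.45 at the transition state and a C8-C9 bond order of 0.28. Counted as progress, the two forming bonds have made 36% of their change in bond order on average. Within the four-carbon unit it finds a C6-C7 bond order of 1.48, a C2-C8 bond order of 1.46 and a C7-C2 bond order of 1.30. On the position of the saddle point along the path: the blind forecast that the transition state would be early holds: the saddle point is early.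

The energies come next, and what follows is electronic energy with zero-point energy at ωB97X-D/def2-TZVP on geometries from B3LYP-D3(BJ)/def2-SVP in the gas phase wherever nothing else is named, with each barrier counted from the separated molecules. Ring closure comes with a reaction energy of -40.8 kcal/mol in electronic energy with zero-point energy between the separate, relaxed molecules of the two sides at ωB97X-D/def2-TZVP//B3LYP-D3(BJ)/def2-SVP in the gas phase. Splitting the climb into its parts, the 20.0 kcal/mol of electronic energy to distort partner A, the 9.7 kcal/mol of electronic energy to distort partner B and the electronic interaction energy of -17.8 kcal/mol between them add up to the barrier of 11.9 kcal/mol in electronic energy above the separated molecules at B3LYP-D3(BJ)/def2-SVP in the gas phase. The height of the saddle point comes out as a 21.7 kcal/mol barrier in electronic energy with zero-point energy above the separated molecules at ωB97X-D/def2-TZVP//B3LYP-D3(BJ)/def2-SVP in the gas phase. The blind forecast of 20.0 kcal/mol for the barrier in electronic energy with zero-point energy above the separated molecules at ωB97X-D/def2-TZVP//B3LYP-D3(BJ)/def2-SVP in the gas phase came out 1.7 kcal/mol too low, which counts as a hit.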